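Student: If a paper quotes a barrier for this rearrangement, how far does the number depend on the level behind it?

Tutor: Start with the molecule, `[H]/N=[C:2](/C)[C:5](C)(C=O)[CH:3]=[CH2:9]`. C5 is a quaternary carbon. It carries a methyl group, an aldehyde group, the imine carbon C2 and the vinyl group made of C3 and C9. C2 itself bears a methyl group and the doubly bonded nitrogen with its hydrogen. C9 is the terminal methylene end of the vinyl group.

Now read the product, `[H]/N=[C:2](/C)[CH2:9]/[CH:3]=[C:5](\C)C=O`. The imine carbon sits on C9, and C5 is joined to C3 by a double bond that stands next to the aldehyde group. So C9-C2 forms and C2-C5 breaks, C5-C3 rises to a double bond and C9-C3 drops to a single bond. The imine group moves from one end of the three-carbon unit to the other. At the saddle point the reacting atoms C2, C5, C3 and C9 form a ring of four atoms.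

The saddle point and the minima on both sides were optimised at B3LYP-D3(BJ)/def2-SVP; the other levels are single points on those structures. What does the change of level do to the barrier of this step, and what does the dispersion term do?

Before any energy, the convention: what follows is electronic energy at B3LYP-D3(BJ)/def2-SVP in the gas phase wherever nothing else is named, with each barrier counted from the minimum at the reactant end of the path.

Take the dispersion term to begin with: at B3LYP-D3(BJ)/def2-SVP, in electronic energy, the D3(BJ) dispersion term moves the barrier, counted from the minimum at the reactant end of the path, by 0.7 kcal/mol, which counts as about the same. Next, the change of both functional and basis set: in electronic energy in the gas phase, the change from B3LYP-D3(BJ)/def2-SVP to M06-2X/def2-TZVP//B3LYP-D3(BJ)/def2-SVP raises the barrier, counted from the minimum at the reactant end of the path, by 7.0 kcal/mol. For the remaining level, in electronic energy in the gas phase, the change from B3LYP-D3(BJ)/def2-SVP to ωB97M-V/def2-TZVP//B3LYP-D3(BJ)/def2-SVP raises the barrier, counted from the minimum at the reactant end of the path, by 10.0 kcal/mol.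

How high are the barriers themselves? In the same order of levels, with the saddle point and the minima on both sides kept as optimised at B3LYP-D3(BJ)/def2-SVP, the barrier in electronic energy above the minimum at the reactant end of the path in the gas phase comes to 53.4 kcal/mol at B3LYP-D3(BJ)/def2-SVP, 54.1 kcal/mol at B3LYP/def2-SVP, 60.5 kcal/mol at M06-2X/def2-TZVP and 63.5 kcal/mol at ωB97M-V/def2-TZVP.

What about the energy of the product against the reactant? At the geometry's own level the step has a reaction energy in electronic energy between the minima at the two ends of the path at B3LYP-D3(BJ)/def2-SVP in the gas phase that comes to -7.8 kcal/mol. Leaving out the dispersion term, one finds a reaction energy in electronic energy between the minima at the two ends of the path at B3LYP/def2-SVP//B3LYP-D3(BJ)/def2-SVP in the gas phase that comes to -9.7 kcal/mol. The third level yields a reaction energy in electronic energy between the minima at the two ends of the path at M06-2X/def2-TZVP//B3LYP-D3(BJ)/def2-SVP in the gas phase that comes to -5.8 kcal/mol. The fourth level returns a reaction energy in electronic energy between the minima at the two ends of the path at ωB97M-V/def2-TZVP//B3LYP-D3(BJ)/def2-SVP in the gas phase that comes to -5.7 kcal/mol.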